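`CC(C)/[CH:6]=[S+:4]/[O-:7].C1CC1[C:3]#[CH:8]>>CC(C)[C@@H:6]1[S:4][O:7][C:3](C2CC2)=[CH:8]1`

`Clc1ccc(/[CH:6]=[S+:4]/[O-:7])cc1.C1CC1[C:3]#[CH:8]>>Clc1ccc([C@H:6]2[S:4][O:7][C:3](C3CC3)=[CH:8]2)cc1`

The two reactions drawn here belong to one class: read from left to right, each is a 1,3-dipolar cycloaddition of a sulfine (a thiocarbonyl oxide) to an alkyne.

The alkyne partner is the same in both reactions, and so is the reactive core of the other partner. The alkyne is a terminal one: C3 carries a cyclopropyl group, C8 carries a hydrogen, and C3 and C8 share the triple bond. The other partner, in the isopropyl member and in the 4-chlorophenyl member alike, is a sulfine: C6 is double-bonded to S4, and S4 holds O7, with a positive charge drawn on S4 and a negative charge on O7. C6 also carries one hydrogen. Two bonds form in each reaction: C6-C8 and O7-C3. Nothing is drawn as breaking. C6-S4 drops to a single bond, and C8-C3 drops to a double bond. The one change between the two reactions is the group on C6: an isopropyl group in the isopropyl member, a 4-chlorophenyl group in the 4-chlorophenyl member. That group sits directly on C6, an atom that gains a new bond. Each product is a neutral ring compound with five ring atoms: one sulfur, one oxygen and three carbons. Going round the ring, the atoms run C6, S4, O7, C3, C8 and back to C6. The cyclopropyl group stays on C3, and C6 is a stereocentre in each product as drawn.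

Gaps of 1.0 kcal/mol or less are left uncalled; no structure is optimised anew for either level: the geometries are those of B3LYP-D3(BJ)/def2-SVP; a barrier means, for both members, the height above the separated molecules; all barriers here are electronic energies in the gas phase.

At M06-2X/def2-TZVP the calculation gives 20.6 kcal/mol for the isopropyl member and 19.5 kcal/mol for the 4-chlorophenyl member: the two lie 1.1 kcal/mol apart, and the 4-chlorophenyl member has the lower barrier.

The isopropyl member's barrier stands at 20.6 kcal/mol and the 4-chlorophenyl member's at 18.4 kcal/mol at ωB97M-V/def2-TZVP: the 4-chlorophenyl member has the lower one, by 2.2 kcal/mol.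

With the change of level the isopropyl member's barrier moves by 0.0 kcal/mol and the 4-chlorophenyl member's by -1.1 kcal/mol; the gap, the 4-chlorophenyl member's barrier less the isopropyl member's, goes from -1.1 kcal/mol to -2.2 kcal/mol: a move of 1.1 kcal/mol.

Across 566 counted pairs of 461 reactions in this class, a single barrier moves by a median of 0.6 kcal/mol, the gap of a pair by a median of 0.2 kcal/mol, signs left aside; eight of ten gaps keep within 0.5 kcal/mol; where the gap is called at M06-2X/def2-TZVP, in 259 pairs, the order holds at ωB97M-V/def2-TZVP in 251, turns in none and is too close to call in 8; the count holds this pair too.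

Turning to a further pair of the class, carry the gap over from M06-2X/def2-TZVP to ωB97M-V/def2-TZVP unchanged and allow 0.5 kcal/mol, which covers eight cases of ten; the barriers themselves move at least twice as far: 0.6 kcal/mol in the median against 0.2 kcal/mol; how true either level is lies outside these numbers.

With 1.1 kcal/mol, the move of this pair's gap lies beyond the 0.5 kcal/mol that eight of ten keep; the pair's order holds: the 4-chlorophenyl member has the lower barrier at M06-2X/def2-TZVP and at ωB97M-V/def2-TZVP.

How often such an estimate holds was counted on some computed cases of the class; for further cases it may hold less often.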